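Start at the reactant end of the path, with `CC[S+:4]([CH-:9]C#N)[CH2:1][CH3:7]`, a sulfur atom carrying two ethyl groups and a carbon that bears the cyano group. In the labelled drawing that sulfur is S4, with a positive charge, and the carbon bonded to it is C9, with a negative charge and one hydrogen. The two charges cancel, so the ylide as a whole is neutral. One ethyl group is labelled too: C1 is bonded to S4, C7 is the end carbon, and H7 is one of the three hydrogens on C7. The step as drawn is `CC[S@+:4]([CH2:1][CH3:7])[CH-:9]C#N>>[CH2:7]=[CH2:1].CC[S:4][CH2:9]C#N`. The step drawn here, read from left to right, is an alpha',beta elimination of a free sulfonium ylide over five centres, the ylide carbon taking the beta hydrogen, giving an alkene and a sulfide. The chain H7, C7, C1, S4, C9 holds the five centres.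

Read the two sides against each other. H7 leaves C7 and ends up on C9, so H7-C9 forms and H7-C7 breaks. C1-S4 breaks as well. C1 and C7 leave as the alkene `[CH2:7]=[CH2:1]`, and C7-C1 rises to a double bond. What stays on S4 is the sulfide `CC[S:4][CH2:9]C#N`, which keeps the other ethyl group and holds C9 with its cyano group and now two hydrogens. Two bonds break and one forms, and the products as drawn carry no charges.

Now follow H7, C1 and S4 along the path. Here the level is B3LYP-D3(BJ)/def2-SVP in the gas phase, energies are told in electronic energy and a barrier is measured from the minimum at the reactant end of the path, save where something else is named. Bond orders are Wiberg bond orders in the IAO basis. H7 is the atom to watch, and with it C1-S4: at 1% of the stretch of the path in which the bonds change, the electronic energy at B3LYP-D3(BJ)/def2-SVP in the gas phase is 4.4 kcal/mol above the minimum at the reactant end of the path, with H7-C9 at 2.36 Å (bond order 0.03), H7-C7 at 1.11 Å (0.92), C1-S4 at 1.94 Å (0.78).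

Where does the transition state for the move of H7 lie? At the transition state the three forming and breaking bonds stand, on average, at 43% of their change in bond order; under 40% counts as early and over 60% as late, so it is central; the per cent of the stretch measures something else, the place on the way. Along the way itself, 56% of the stretch of the path in which the bonds change lies before the transition state.

How high is the transition state that carries H7 from C7 to C9? The climb comes out as a 17.9 kcal/mol barrier in electronic energy above the minimum at the reactant end of the path at B3LYP-D3(BJ)/def2-SVP in the gas phase. Beside it stands a 27.9 kcal/mol barrier in electronic energy above the minimum at the reactant end of the path at ωB97M-V/def2-TZVP//B3LYP-D3(BJ)/def2-SVP in the gas phase.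

Do H7-C7 and H7-C9 change together or one after the other? Along the path H7-C7 and H7-C9 change together, and at the transition state, H7-C7 and H7-C9 are about equally far along. How far along the stretch does each of those two bonds get to its midpoint? H7-C7 has made half of its change by 59% of the stretch of the path in which the bonds change, and H7-C9 has made half of its change by 60% of that stretch.

And C1-S4, the bond to sulfur? C1-S4 has made half of its change by 52% of that stretch. C1-S4 is further along than H7-C9 at the transition state, and at the transition state, C1-S4 is further along than H7-C7. Along the path the bonds change in one stage.

Look again at H7, C9 and S4: at 96% of the stretch of the path in which the bonds change, the electronic energy at B3LYP-D3(BJ)/def2-SVP in the gas phase is 5.0 kcal/mol below the minimum at the reactant end of the path, with H7-C9 at 1.11 Å (bond order 0.87), H7-C7 at 2.05 Å (0.04), C1-S4 at 2.77 Å (0.07). The point at 96% of that stretch is not the path's end: its energy stands 8.8 kcal/mol above the minimum at the product end of the path. The calculation gives a -13.8 kcal/mol reaction energy in electronic energy between the minima at the two ends of the path at B3LYP-D3(BJ)/def2-SVP in the gas phase.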